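The bonds to be made in `C1COC([C:1](COC/[CH:7]=[CH:4]/[CH:3]=[CH2:2])=[CH2:5])O1>>C1COC([C@@:1]23COC[C@@H:7]2[CH:4]=[CH:3][CH2:2][CH2:5]3)O1` are C2-C5 and C7-C1. As drawn, from left to right, this step is an intramolecular Diels-Alder reaction. The reactant, `[CH2:2]=[CH:3]/[CH:4]=[CH:7]/COC[C:1](=[CH2:5])C1OCCO1`, is one molecule. Its diene runs over C7, C4, C3 and C2, with double bonds C4-C7 and C2-C3, and C2 is a terminal methylene. Its alkene is C5-C1, and C5 is a terminal methylene as well. A three-atom link of methylene, ether oxygen and methylene joins C1 to C7. C1 also carries a dioxolane ring, bound through the ring carbon that stands between the two oxygens, and C7 carries one hydrogen. The product, `[CH:3]1=[CH:4][C@H:7]2COC[C@@:1]2(C2OCCO2)[CH2:5][CH2:2]1`, has two fused rings that share the C7-C1 bond. One is a six-membered all-carbon ring of C1, C7, C4, C3, C2 and C5; the other is a five-membered ring of C1, C7, the two link methylenes and the ether oxygen. C4-C7, C2-C3 and C5-C1 each drops to a single bond, and C3-C4 rises to a double bond, the one double bond of the new all-carbon ring. In the product C1 is bonded to four carbons: C7, C5, the link methylene and the dioxolane carbon. C2 and C5 are ring methylenes there, and C7 is a ring carbon with one hydrogen. The geometries come from B3LYP-D3(BJ)/def2-SVP and stay the same at both levels; a reaction energy is the difference between the reactant and the product, each at its lowest located minimum; electronic energies in the gas phase are used throughout. From B3LYP-D3(BJ)/def2-SVP to ωB97M-V/def2-TZVP this step's reaction energy goes from -38.1 kcal/mol to -41.7 kcal/mol; that is a shift of -3.6 kcal/mol. Within the class, over 360 counted steps, shifts run from -4.9 kcal/mol to -2.0 kcal/mol in eight cases of ten, with a median of -3.7 kcal/mol; this step, one of those counted, lies inside that span. For a further step in this class, the estimate of the reaction energy at ωB97M-V/def2-TZVP is the value at B3LYP-D3(BJ)/def2-SVP less 3.7 kcal/mol, with a margin of 1.7 kcal/mol, that span's farthest reach from its median; such a margin covers the move from one level to the other and says nothing of the error left at the second. For this step the rule yields -38.1 kcal/mol less 3.7 kcal/mol, that is -41.8 kcal/mol; the calculation at ωB97M-V/def2-TZVP has -41.7 kcal/mol; 0.1 kcal/mol apart, inside the margin.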